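Which bonds change in the step `C#[C:2][CH:1](C)[O:9][C:5](N)=O>>C[CH:1]=[O:9].C#[C:2][C:5](N)=O`, what barrier does the calculation give for it, and where does that barrier stand among steps of its kind?

Made and broken are these: C5-C2 forms, C1-C2 breaks, C5-O9 breaks, and C1-O9 rises to a double bond. A carbon-carbon bond forms, a carbon-carbon bond breaks, a carbon-oxygen bond breaks and a carbon-oxygen single bond becomes a double bond: this step and the other members of its class, steps that start from one molecule, taken from two public data sets and computed anew, share this pattern of bonds. In the steps of one class the same bonds change and the same ones share an atom; the members have at most 10 non-hydrogen atoms.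

The single reactant is a carbamate ester of a secondary propargylic alcohol. C1 is its secondary carbon, bearing a methyl group, one hydrogen, the ester oxygen O9 and the alkyne carbon C2. C2 is the inner carbon of a terminal alkyne, joined by its triple bond to the unlabelled end carbon, which carries a hydrogen. O9 bridges C1 and the carbonyl carbon C5. C5 bears, beside O9, the carbonyl oxygen and an amino group. At the saddle point the reacting atoms C1, C2, C5 and O9 form a ring of four atoms. Two molecules result: propiolamide, in which C2 now bears the amide carbon C5, and acetaldehyde, in which C1 now bears O9 as its carbonyl oxygen.

Both barriers are electronic energies in the gas phase, counted from the minimum at the reactant end of the path, on geometries from B3LYP-D3(BJ)/def2-SVP. From M06-2X/def2-TZVP to ωB97M-V/def2-TZVP this step's barrier goes from 90.4 kcal/mol to 87.8 kcal/mol: by -2.6 kcal/mol. In its class, 107 steps computed alike, the same change comes to -1.2 kcal/mol in the median and to between -2.2 kcal/mol and 0.0 kcal/mol in eight of ten: this step lies under the lower end of that span. To estimate the barrier at ωB97M-V/def2-TZVP of a next step computed alike, take its barrier at M06-2X/def2-TZVP, add the median of the class and keep 1.2 kcal/mol as allowance; eight of ten or more of the counted steps lay inside. This step's own barriers, 90.4 kcal/mol at M06-2X/def2-TZVP and 87.8 kcal/mol at ωB97M-V/def2-TZVP, differ by 2.6 kcal/mol; adding the median gives 89.2 kcal/mol and leaves 1.4 kcal/mol: outside the allowance. This step is one of the 107 steps counted.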